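`C=[CH:4][CH:9](N)[O:3][N:1]=O`

Let us draw the ring in which the bonds change: N1, O3, C9 and C4, a ring of four reacting atoms at the saddle point. We start from `C=[CH:4][CH:9](N)[O:3][N:1]=O`. C9 carries the amino group, the vinyl carbon C4 and the oxygen O3, and O3 in turn carries the nitroso nitrogen N1. The whole step, written out, is `C=[CH:4][CH:9](N)[O:3][N:1]=O>>N[CH:9]=[O:3].C=[CH:4][N:1]=O`.

What has to happen? The bond C4-N1 forms. The bond C9-C4 breaks, and O3-N1 breaks as well. C9-O3, drawn single on the left, rises to a double bond on the right. We end with two molecules, `N[CH:9]=[O:3]` and `C=CN=O`: the vinyl group has passed from carbon to nitrogen, and C9 keeps its amino group and its oxygen.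

Now we need an energy, and for that a convention. For everything we write on the board from here, what follows is electronic energy at B3LYP-D3(BJ)/def2-SVP in the gas phase wherever nothing else is named, with each barrier counted from the minimum at the reactant end of the path. The saddle point and the minima on both sides of it were optimised there, and the other levels are single points on those structures.

Here are our questions. How high is the climb to this four-membered arrangement? How much does the number move when we keep the structures and change the level? Does the dispersion term matter for a step within one molecule? We leave them open and go through the levels one after another.

We begin with the dispersion term, keeping everything else as it is: at B3LYP-D3(BJ)/def2-SVP, in electronic energy, the D3(BJ) dispersion term moves the barrier, counted from the minimum at the reactant end of the path, by 0.6 kcal/mol, which counts as about the same.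

Then we go to the second kind of level on our board. In the calculation, set against B3LYP-D3(BJ)/def2-SVP, M06-2X/def2-TZVP//B3LYP-D3(BJ)/def2-SVP raises the barrier, counted from the minimum at the reactant end of the path, by 8.3 kcal/mol, both in electronic energy in the gas phase.

And for the last one on our board, set against B3LYP-D3(BJ)/def2-SVP, ωB97M-V/def2-TZVP//B3LYP-D3(BJ)/def2-SVP raises the barrier, counted from the minimum at the reactant end of the path, by 8.2 kcal/mol, both in electronic energy in the gas phase.

With the shifts written down, we can put the barriers themselves beside them, in the same order. At the geometry's own level the step has a 40.0 kcal/mol barrier in electronic energy above the minimum at the reactant end of the path at B3LYP-D3(BJ)/def2-SVP in the gas phase. With the dispersion term taken away, the computed value is a 40.6 kcal/mol barrier in electronic energy above the minimum at the reactant end of the path at B3LYP/def2-SVP//B3LYP-D3(BJ)/def2-SVP in the gas phase. Next on the board comes a 48.3 kcal/mol barrier in electronic energy above the minimum at the reactant end of the path at M06-2X/def2-TZVP//B3LYP-D3(BJ)/def2-SVP in the gas phase. The fourth entry is a 48.3 kcal/mol barrier in electronic energy above the minimum at the reactant end of the path at ωB97M-V/def2-TZVP//B3LYP-D3(BJ)/def2-SVP in the gas phase.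

What about the energy between the two ends of the path? We take the same four levels again. The geometry's own level yields a reaction energy of -13.4 kcal/mol in electronic energy between the minima at the two ends of the path at B3LYP-D3(BJ)/def2-SVP in the gas phase. Beside it we write a reaction energy of -14.5 kcal/mol in electronic energy between the minima at the two ends of the path at B3LYP/def2-SVP//B3LYP-D3(BJ)/def2-SVP in the gas phase. Then we have a reaction energy of -11.9 kcal/mol in electronic energy between the minima at the two ends of the path at M06-2X/def2-TZVP//B3LYP-D3(BJ)/def2-SVP in the gas phase. The row closes with a reaction energy of -10.8 kcal/mol in electronic energy between the minima at the two ends of the path at ωB97M-V/def2-TZVP//B3LYP-D3(BJ)/def2-SVP in the gas phase.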